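The methylsulfonyl member: `CC(C)/[CH:1]=[S+:2]/[O-:3].CS(=O)(=O)/[CH:8]=[CH:7]/C>>CC(C)[C@@H:1]1[S:2][O:3][C@H:7](C)[C@H:8]1S(C)(=O)=O`

The methyl member: `CC(C)/[CH:1]=[S+:2]/[O-:3].C/[CH:8]=[CH:7]/C>>CC(C)[C@@H:1]1[S:2][O:3][C@H:7](C)[C@H:8]1C`

The pair shown is made of two reactions of a single class: from left to right as drawn, a 1,3-dipolar cycloaddition of a sulfine (a thiocarbonyl oxide) to an alkene each time.

Same in both: the left-hand side starts from one and the same sulfine, with an isopropyl group on C1, C1 double-bonded to S2, and O3 attached to S2. It carries a formal plus charge on S2 and a formal minus charge on O3. Its partner each time is an alkene, C7 double-bonded to C8, with a methyl group on C7. The right-hand side each time is a single molecule, a ring of five atoms running C1, S2, O3, C7, C8 and back to C1, with both formal charges gone. Two bonds form, alike in both members: C1-C8 and O3-C7. The double bonds C1-S2 and C8-C7 are gone; each drops to a single bond. The changed group sits on C8, an atom whose bonds change. The methylsulfonyl member has a methylsulfonyl group there, attached through its own sulfur, a separate atom from S2 and outside the ring. The methyl member has a methyl group there. On the left-hand side C8 is an alkene carbon; on the right-hand side it is a ring carbon bonded to C1 and C7.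

For both members the reaction energy is taken between the separate, relaxed molecules of the two sides, right-hand side less left-hand side; what is compared throughout is the electronic reaction energy at B3LYP-D3(BJ)/def2-SVP; the structures of reactants and products were optimised once, in the gas phase, and both media use them; lower means further towards the negative; at 1.0 kcal/mol or less apart, two reaction energies are too close to call.

The methylsulfonyl member has a reaction energy of -50.8 kcal/mol in the gas phase, the methyl member one of -45.7 kcal/mol, so that the methylsulfonyl member lies 5.1 kcal/mol lower.

In a conductor-like polarizable continuum model of toluene the reaction energy of the methylsulfonyl member is -48.1 kcal/mol and that of the methyl member -44.1 kcal/mol; the two differ by 4.0 kcal/mol, with the methylsulfonyl member the lower.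

Subtracting the methylsulfonyl member's reaction energy from the methyl member's gives the energy of a formal exchange: the methyl member's reaction forwards, the methylsulfonyl member's backwards.

The shifts from the gas phase to the conductor-like model of toluene are +2.7 kcal/mol (the methylsulfonyl member) and +1.6 kcal/mol (the methyl member); the difference was +5.1 kcal/mol and becomes +4.0 kcal/mol: a change of 1.1 kcal/mol.

Within the class (480 counted pairs from 376 reactions), the median sizes are 1.8 kcal/mol for the shift of a reaction energy and 0.3 kcal/mol for the change of a difference; in eight pairs out of ten the change stays at 0.5 kcal/mol or less; 374 pairs can be ranked in the gas phase, and in the conductor-like model of toluene the ranking is unchanged in 364, reversed in none and lost, as too close, in 10; this pair is part of that count.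

Given a further pair from this class, carry the difference in the gas phase over unchanged; eight times out of ten the difference in the conductor-like model of toluene lies within 0.5 kcal/mol of that; of the 374 ranked pairs the ranking survives in 364; the 0.3 kcal/mol of a difference compares with 1.8 kcal/mol for a reaction energy on its own: at least double; agreement between the two settings is counted; the accuracy of the continuum model is a separate matter.

Carried over unchanged, this pair's difference would be off by 1.1 kcal/mol, outside the 0.5 kcal/mol allowed; the ranking is the same both times: the methylsulfonyl member lies lower in the gas phase and in the conductor-like model of toluene.

How often such an estimate holds was counted on some computed cases of the class; for further cases it may hold less often.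

A basis as small as def2-SVP describes oxidised sulfur poorly. B3LYP-D3(BJ)/def2-SVP puts the gas-phase reaction energies too low: on the same geometries ωB97M-V/def2-TZVP gives -38.8 kcal/mol for the methylsulfonyl member and -37.9 kcal/mol for the methyl member. By those values the two reaction energies are too close to rank. In toluene, by the same solvent shifts as above, they become -36.1 kcal/mol for the methylsulfonyl member and -36.3 kcal/mol for the methyl member, so there the two reaction energies are too close to rank.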